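In `[cH:5]1[cH:8][n:3][n:6][cH:4][n:7]1.C=CC(=O)[CH:2]=[CH2:10]>>C=CC(=O)[C@@H:2]1[C@@H:8]2[CH:5]=[N:7][C@@H:4]([N:6]=[N:3]2)[CH2:10]1`, C8-C2 and C4-C10 have to be made, but what else changes, and what is each molecule?

The step drawn here, read from left to right, is a Diels-Alder reaction of an azine with an alkene.

Take the bonds to be made: C8-C2 forms between ring carbon C8 and alkene carbon C2, and C4-C10 forms between ring carbon C4 and alkene carbon C10. The drawing has no bond that breaks outright. On the left stands a six-membered azine ring of three carbons and three nitrogens, running C5, C8, N3, N6, C4, N7 and back to C5. Its partner is a ketone with a vinyl group on each side of the carbonyl, and one of these vinyl groups supplies the alkene C2-C10. C8 and C4 each carry one hydrogen; C8 is bonded to N3 and C5, and C4 stands between N6 and N7. C2 carries the carbonyl carbon and one hydrogen, and C10 is a methylene end. On the right stands one bicyclic molecule, in which bridgeheads C8 and C4 are joined by three bridges of two atoms each: N3-N6, C5-N7 and C2-C10. N3-N6 rises to a double bond, and C5-N7 rises to a double bond. C8-N3, N6-C4, C5-C8 and C4-N7 each drop to a single bond, and C2-C10 drops to a single bond.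

The geometries come from B3LYP-D3(BJ)/def2-SVP and stay the same at both levels; electronic energies in the gas phase are used throughout; by reaction energy is meant the difference between the separate, relaxed molecules of the two sides. From M06-2X/def2-TZVP to ωB97M-V/def2-TZVP this step's reaction energy goes from -17.3 kcal/mol to -19.8 kcal/mol, a shift of -2.5 kcal/mol. Within the class, over 586 counted steps, the shift has a median of -3.1 kcal/mol, eight of ten from -3.7 kcal/mol to -2.6 kcal/mol; this step is among those counted and lies over that span. On a further step of the class, the reaction energy at ωB97M-V/def2-TZVP is estimated as the one at M06-2X/def2-TZVP less 3.1 kcal/mol, give or take 0.6 kcal/mol, as far as that span reaches from the median; such a margin covers the move from one level to the other and says nothing of the error left at the second. For this step the rule yields -17.3 kcal/mol less 3.1 kcal/mol, that is -20.4 kcal/mol, against -19.8 kcal/mol at ωB97M-V/def2-TZVP; the difference, 0.6 kcal/mol, is inside the margin; since the margin is the span's longer side, a step beyond the end nearer the median can still lie inside it.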